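Which bonds change in `CC(C)COC(=O)[N:5]=[S@@:1](C)[CH2:2][CH3:7]>>[CH2:7]=[CH2:2].CC(C)COC(=O)[NH:5][S:1]C`, and what margin do I keep on a further step of this sort?

H7-N5 forms, H7-C7 breaks and C2-S1 breaks: those are the bonds to make and break, and you can read them straight off the two sides. As drawn, from left to right, this step is a syn elimination of a sulfilimine over five centres, the nitrogen taking the beta hydrogen, giving an alkene and a sulfenamide.

Take the left side. The one molecule there is the sulfilimine `[CH3:7][CH2:2][S@:1](C)=[N:5]C(=O)OCC(C)C`. S1 carries three partners: a methyl group, the ethyl group made of C2 and C7, and N5, joined to sulfur by a double bond as drawn. The ethyl group is bound to S1 through C2, a methylene carbon. C7 is its methyl end, with three hydrogens, and H7 is one of them. N5 bears no hydrogen on this side; its other partner is a carbonyl carbon, and that carbon also carries an oxygen with an isobutyl group. The sulfur is drawn with a defined configuration.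

On the right stand two molecules. One is ethene, `[CH2:7]=[CH2:2]`, made of C2 and C7, each with two hydrogens. C7-C2 rises to a double bond. The other is the sulfenamide `C[S:1][NH:5]C(=O)OCC(C)C`. Its sulfur S1 has two partners, the methyl group and N5, and the link between sulfur and nitrogen is drawn single. N5 holds the former H7 and the same carbonyl group.

By reaction energy is meant the difference between the separate, relaxed molecules of the two sides; all energies are electronic energies in the gas phase; the two levels differ in how the energy is computed, not in the structures: the geometries are those of B3LYP-D3(BJ)/def2-SVP. This step's reaction energy is -5.4 kcal/mol at B3LYP-D3(BJ)/def2-SVP and -1.3 kcal/mol at B3LYP-D3(BJ)/def2-TZVP, a shift of +4.1 kcal/mol. Among the 95 steps counted for this class, the same change of level shifts the reaction energy by +3.6 kcal/mol in the median, by +2.5 kcal/mol to +4.8 kcal/mol in eight of ten; this step is among those counted and lies inside that span. Given a further step of the class, the estimate of the reaction energy at B3LYP-D3(BJ)/def2-TZVP is the value at B3LYP-D3(BJ)/def2-SVP plus 3.6 kcal/mol; 1.2 kcal/mol is the margin (how far that span reaches from its median); what the margin covers is the shift's spread among the counted steps, not the error of either level. Applied to this step, the rule turns -5.4 kcal/mol into -1.8 kcal/mol (plus 3.6 kcal/mol); the value computed at B3LYP-D3(BJ)/def2-TZVP is -1.3 kcal/mol; the difference, 0.5 kcal/mol, is inside the margin; the rule aside, 4.1 kcal/mol separates the value at B3LYP-D3(BJ)/def2-SVP from the value at B3LYP-D3(BJ)/def2-TZVP.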